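`[BH3-:6][NH3+:9].COc1cccc([C:3](C(F)(F)F)=[O:7])c1>>[BH2:6][NH2:9].COc1cccc([C@@H:3](C(F)(F)F)[OH:7])c1`

`[BH3-:6][NH3+:9].FC(F)(F)[C:3](c1ccccc1Cl)=[O:7]>>[BH2:6][NH2:9].FC(F)(F)[C@@H:3](c1ccccc1Cl)[OH:7]`

Taken from left to right as drawn, the one reaction is a transfer of two hydrogens from an amine borane to a carbonyl group and so is the other.

Same in the 3-methoxyphenyl member and the 2-chlorophenyl member: the boron-nitrogen molecule on each side and the labels of the reacting atoms, with B6, N9, H6 and H9 in the amine borane and C3 and O7 in the ketone. Left-hand side of each reaction: the amine borane, drawn with a formal negative charge on B6 and a formal positive charge on N9, beside an aryl trifluoromethyl ketone. Right-hand side of each: the aminoborane, drawn with no formal charges, beside the alcohol, whose C3 bears the aryl and trifluoromethyl groups. New on the right-hand side: H6-C3 and H9-O7. Gone from it: B6-H6 and H9-N9. C3-O7 drops to a single bond.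

The one group that is changed is the aryl group, and on both sides it sits directly on C3, an atom whose bonds change. In the 3-methoxyphenyl member, the ring carries a methoxy group two ring bonds away from the ring carbon bonded to C3. In the 2-chlorophenyl member, the ring carries a chlorine on the ring carbon next to the one bonded to C3. Neither of these two ring substituents stands on a reacting atom.

For both members the reaction energy is taken between the separate, relaxed molecules of the two sides, right-hand side less left-hand side; neither the kind of energy nor the level changes: each number is an electronic reaction energy at B3LYP-D3(BJ)/def2-SVP; a difference of 1.0 kcal/mol or less is too close to call; above that, the lower reaction energy is the more negative or less positive one; the structures of reactants and products were optimised once, in the gas phase, and both media use them.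

The 3-methoxyphenyl member's reaction energy in the gas phase amounts to -23.2 kcal/mol, the 2-chlorophenyl member's to -29.1 kcal/mol, so that the 2-chlorophenyl member lies 5.9 kcal/mol lower.

The reaction energies in a conductor-like polarizable continuum model of acetonitrile are -14.1 kcal/mol (the 3-methoxyphenyl member) and -18.9 kcal/mol (the 2-chlorophenyl member), so that the 2-chlorophenyl member lies 4.8 kcal/mol lower.

The difference, the 2-chlorophenyl member's reaction energy less the 3-methoxyphenyl member's, is itself a reaction energy: that of a formal exchange, the 2-chlorophenyl member's reaction run forwards and the 3-methoxyphenyl member's run backwards.

As the medium changes, the 3-methoxyphenyl member's reaction energy shifts by +9.1 kcal/mol, the 2-chlorophenyl member's by +10.2 kcal/mol: the difference goes from -5.9 kcal/mol to -4.8 kcal/mol, a change of 1.1 kcal/mol.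

Within the class (271 counted pairs from 249 reactions), one reaction energy shifts by 10.4 kcal/mol and a pair's difference by 0.6 kcal/mol (median sizes); in eight pairs out of ten the difference changes by 1.3 kcal/mol at most; a lower member can be named in the gas phase in 198 pairs: in the conductor-like model of acetonitrile the same member is lower in 183, the other in 1, and the call is too close in 14; this pair is part of that count.

If a further pair from the class is to be judged, the difference in the gas phase is kept as the estimate in the conductor-like model of acetonitrile, with 1.3 kcal/mol either way covering eight cases out of ten; of the 198 ranked pairs the ranking survives in 183; for a single reaction energy the median shift is 10.4 kcal/mol, two times the difference's 0.6 kcal/mol or more; the 1.3 kcal/mol reflects how the differences scatter, not how accurate the continuum model is.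

Carried over unchanged, this pair's difference would be off by 1.1 kcal/mol, within the 1.3 kcal/mol allowed; in the gas phase as in the conductor-like model of acetonitrile, the lower reaction energy belongs to the 2-chlorophenyl member.

How often such an estimate holds was counted on some computed cases of the class; for further cases it may hold less often.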